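What could the forecaster see? The forecaster saw the reaction as drawn, `FC(F)(F)[C:7]#[CH:2].C[BH:9]C>>C[B:9](C)/[CH:2]=[CH:7]/C(F)(F)F`, along with the bonds that change, the level and the medium. It had no number of the calculation in front of it. The step drawn here, read from left to right, is a hydroboration of an alkyne by a free monomeric borane, boron and hydrogen adding to one side over four centres. To fix the names, partner A is `[CH:2]#[C:7]C(F)(F)F`, which bears C2 and C7, and partner B is `C[BH:9]C`, which bears H9 and B9. The drawing settles which atoms meet: C2 is the terminal carbon and C7 bears the trifluoromethyl group. C2-B9 forms, C7-H9 forms and B9-H9 breaks.

From these structures alone, what might one say about the height of the step? The forecaster expected the trifluoromethyl group to make the pi system of the alkyne electron-poor and to weaken its donation to boron. It reasoned that this should raise the barrier. It reasoned as well that the monomeric borane should be strongly electrophilic and should keep the barrier low. From these two opposing effects the forecaster inferred one figure for the barrier above the complex. On the shape of the saddle point, the forecaster reasoned that the contact between boron and the alkyne would already exist in the complex. It pictured B9-H9 as moderately stretched from its equilibrium value and C2-B9 as lying between the long contact of the complex and the final bond. The forecaster concluded that the transition state would be early.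

What has to be known before anything else is whether there is one saddle point on a single path. The calculation finds a single imaginary frequency of 242i cm-1, and the path runs in one stage.

Then the distances. Where does boron stand relative to C2? The optimised structure has a C2-B9 distance of 1.93 Å at the transition state, and the path ends with a C2-B9 distance of 1.57 Å at the product end of the path. The blind forecast of 1.90 Å for C2-B9 at the transition state came out 0.03 Å too short, which counts as a hit. And the bond that has to break? The path starts from a B9-H9 distance of 1.21 Å at the reactant end of the path and reaches a B9-H9 distance of 1.23 Å at the transition state. The forecast of 1.35 Å for B9-H9 came out 0.12 Å too long. Where is the migrating hydrogen relative to its new carbon? The computed saddle point carries a C7-H9 distance of 1.99 Å, and the other end of the path carries a C7-H9 distance of 1.09 Å at the product end of the path.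

A distance alone leaves open how much bonding is present, so a second measure is needed. Charges are IAO charges and bond orders are Wiberg bond orders in the IAO basis, at B3LYP-D3(BJ)/def2-SVP. The calculation shows a bond order of 0.40 for C2-B9 at the transition state, a bond order of 0.06 for C7-H9 and a bond order of 0.82 for B9-H9. Between the two alkyne carbons stands a bond order of 2.44 for C2-C7. What do these values mean as progress? Counted that way, C2-B9 stands at 38% of its change in bond order, C7-H9 stands at 7% of its change in bond order and B9-H9 stands at 15% of its change in bond order. C2-B9 is further along than C7-H9 at the transition state. The three forming and breaking bonds have made 20% of their change in bond order on average at the transition state. The blind forecast that the transition state would be early holds: the transition state is early.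

What does reaching this shape cost? Unless something else is named, an energy here is an electronic energy at ωB97M-V/def2-TZVP on geometries from B3LYP-D3(BJ)/def2-SVP in the gas phase, and a barrier is counted from the complex of the two partners. Partner A asks for 3.2 kcal/mol of electronic energy to distort partner A into its transition-state shape at B3LYP-D3(BJ)/def2-SVP in the gas phase. Partner B asks for 13.2 kcal/mol of electronic energy to distort partner B into its transition-state shape at B3LYP-D3(BJ)/def2-SVP in the gas phase. Against that cost stands an electronic interaction energy of -14.2 kcal/mol between the two distorted partners at the transition state at B3LYP-D3(BJ)/def2-SVP in the gas phase. What waits beyond the saddle point? The step has a reaction energy in electronic energy between the minima at the two ends of the path at ωB97M-V/def2-TZVP//B3LYP-D3(BJ)/def2-SVP in the gas phase that comes to -55.8 kcal/mol.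

That leaves the height itself, and a sceptic asks how much of it hangs on the method. Keeping the structures of the saddle point and of the minima on both sides as B3LYP-D3(BJ)/def2-SVP gave them, the barrier in electronic energy above the complex of the two partners in the gas phase is 6.4 kcal/mol at B3LYP-D3(BJ)/def2-SVP, 8.9 kcal/mol at B3LYP/6-31G(d), 7.1 kcal/mol at M06-2X/6-311+G(d,p), 6.7 kcal/mol at M06-2X/def2-TZVP and 6.4 kcal/mol at ωB97M-V/def2-TZVP. The blind forecast of 12.0 kcal/mol for the barrier in electronic energy above the complex of the two partners at ωB97M-V/def2-TZVP//B3LYP-D3(BJ)/def2-SVP in the gas phase came out 5.6 kcal/mol too high.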